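`[CH:6]#[N+:2][O-:9].CC/[CH:3]=[CH:8]/[N+](=O)[O-]>>CC[C@H:3]1[O:9][N:2]=[CH:6][C@@H:8]1[N+](=O)[O-]`

`[CH:6]#[N+:2][O-:9].CC(C)(C)/[CH:3]=[CH:8]/[N+](=O)[O-]>>CC(C)(C)[C@@H:3]1[O:9][N:2]=[CH:6][C@H:8]1[N+](=O)[O-]`

One class holds both reactions shown: taken from left to right as drawn, either one is a 1,3-dipolar cycloaddition of a nitrile oxide to an alkene.

Both the ethyl member and the tert-butyl member start from the same nitrile oxide, `[CH:6]#[N+:2][O-:9]`, in which C6 carries a hydrogen and a triple bond to N2, and N2 carries O9. The left-hand side of each also holds an alkene, `CC/[CH:3]=[CH:8]/[N+](=O)[O-]` in the ethyl member and `CC(C)(C)/[CH:3]=[CH:8]/[N+](=O)[O-]` in the tert-butyl member, with the double bond C8-C3 and a nitro group on C8. The right-hand side of each is one molecule, `CC[C@H:3]1[O:9][N:2]=[CH:6][C@@H:8]1[N+](=O)[O-]` in the ethyl member and `CC(C)(C)[C@@H:3]1[O:9][N:2]=[CH:6][C@H:8]1[N+](=O)[O-]` in the tert-butyl member, built on a five-membered ring of O9, N2, C6, C8 and C3. Two bonds form in both reactions, C6-C8 and O9-C3, and these close the ring. No link between two atoms is gone from the right-hand side. C6-N2, triple on the left-hand side, is a double bond on the right-hand side, and C8-C3 drops to a single bond. The formal charges on N2 and O9 are gone as well. The one group that is changed is the group on C3: ethyl in one member, tert-butyl in the other. On each side it sits directly on C3, an atom whose bonds change.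

The reaction energies compared are electronic ones, from the single level B3LYP-D3(BJ)/def2-SVP; which member has the lower, that is the more negative, reaction energy is said only for differences above 1.0 kcal/mol; the same structures, those optimised in the gas phase, are used in both media; right-hand side less left-hand side, taken between the separate, relaxed molecules of the two sides: that is either member's reaction energy.

The ethyl member has a reaction energy of -41.2 kcal/mol in the gas phase, the tert-butyl member one of -42.9 kcal/mol: a difference of 1.7 kcal/mol, and the tert-butyl member lies lower.

The reaction energies in a conductor-like polarizable continuum model of toluene are -40.2 kcal/mol (the ethyl member) and -41.8 kcal/mol (the tert-butyl member), so that the tert-butyl member lies 1.6 kcal/mol lower.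

Subtracting the ethyl member's reaction energy from the tert-butyl member's gives the energy of a formal exchange: the tert-butyl member's reaction forwards, the ethyl member's backwards.

Putting the conductor-like model of toluene in place of the gas phase shifts the ethyl member's reaction energy by +1.0 kcal/mol and the tert-butyl member's by +1.1 kcal/mol; the difference between the two changes by 0.1 kcal/mol, from -1.7 kcal/mol to -1.6 kcal/mol.

The count for this class covers 865 pairs built from 961 reactions: the median shift of a reaction energy is 0.4 kcal/mol in size, the median change of a difference 0.3 kcal/mol; eight in ten differences change by 0.7 kcal/mol or less; a lower member is named in the gas phase in 624 pairs; in the conductor-like model of toluene that member stays lower in 589, gives way in none, and the call is too close in 35; this pair is part of that count.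

If the pair is a new one of this class, the difference in the gas phase serves as the estimate in the conductor-like model of toluene, to within 0.7 kcal/mol eight times out of ten; the ranking is kept in 589 of 624 ranked pairs; single reaction energies are shifted more, but less than twice as much: 0.4 kcal/mol against 0.3 kcal/mol in the median; what is measured is the change of medium, not the error of the continuum model.

For this pair the rule is off by 0.1 kcal/mol, a miss within the 0.7 kcal/mol that covers eight pairs in ten; in the gas phase as in the conductor-like model of toluene, the lower reaction energy belongs to the tert-butyl member.

How often such an estimate holds was counted on some computed cases of the class; for further cases it may hold less often.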